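`CC(C)(C)[C:2]([O:5][CH2:7][CH:4]=[CH2:8])=[S:1]>>CC(C)(C)[C:2](=[O:5])[S:1][CH2:8][CH:4]=[CH2:7]`

`O=[N+]([O-])c1ccc([C:2]([O:5][CH2:7][CH:4]=[CH2:8])=[S:1])cc1>>O=[N+]([O-])c1ccc([C:2](=[O:5])[S:1][CH2:8][CH:4]=[CH2:7])cc1`

The pair shown is made of two reactions of a single class: from left to right as drawn, a [3,3] rearrangement of an O-allylic thiono compound to the S-allylic thiolo compound, drawn as one step each time.

Both reactions share six labelled atoms: S1, C2, O5, C7, C4 and C8. On the left-hand side of each, C2 is a thiocarbonyl carbon bound to S1 and O5, and O5 carries the allyl chain through its methylene carbon C7, with C4 as the middle carbon and C8 as the terminal alkene carbon. On the right-hand side of each, C2 is a carbonyl carbon, and the allyl chain stands on S1, attached through C8. The right-hand side has the new single bond S1-C8, and the O5-C7 bond is gone. C2-O5 rises to a double bond and S1-C2 drops to a single bond. In the chain, C7-C4 rises to a double bond and C4-C8 drops to a single bond, so C7 is now the terminal alkene carbon.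

The one group changed from one member to the other is the substituent on C2. The tert-butyl member has a tert-butyl group there, attached through its quaternary carbon, and the 4-nitrophenyl member has a 4-nitrophenyl group, attached through a ring carbon. On both sides of each reaction this group stands directly on C2, an atom whose bonds change. The nitro group of the 4-nitrophenyl member stands on the ring position para to that attachment, outside the six labelled atoms.

Lower means further towards the negative; at 1.0 kcal/mol or less apart, two reaction energies are too close to call; both reaction energies are defined alike: the difference between the reactant and the product, each at its lowest located minimum, with the left-hand side subtracted; neither the kind of energy nor the level changes: each number is an electronic reaction energy at B3LYP-D3(BJ)/def2-SVP; the structures of reactants and products were optimised once, in the gas phase, and both media use them.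

The tert-butyl member's reaction energy in the gas phase amounts to -12.3 kcal/mol, the 4-nitrophenyl member's to -10.5 kcal/mol: a difference of 1.8 kcal/mol, and the tert-butyl member lies lower.

For the reaction energy in a conductor-like polarizable continuum model of acetonitrile the calculation returns -12.7 kcal/mol for the tert-butyl member and -10.7 kcal/mol for the 4-nitrophenyl member: a difference of 2.0 kcal/mol, and the tert-butyl member lies lower.

The difference, the 4-nitrophenyl member's reaction energy less the tert-butyl member's, is what a formal exchange would cost or give: the 4-nitrophenyl member's reaction forwards together with the tert-butyl member's backwards.

The tert-butyl member's reaction energy shifts by -0.4 kcal/mol between the gas phase and the conductor-like model of acetonitrile; the 4-nitrophenyl member's shifts by -0.2 kcal/mol; the difference reads +1.8 kcal/mol in the gas phase and +2.0 kcal/mol in the conductor-like model of acetonitrile and so changes by 0.2 kcal/mol.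

The count for this class covers 143 pairs built from 121 reactions: by size, reaction energies shift by 0.4 kcal/mol in the median and differences change by 0.3 kcal/mol; eight in ten differences change by no more than 0.6 kcal/mol; of 64 pairs with a lower member in the gas phase, that member is still the lower in the conductor-like model of acetonitrile in 52, the other one in none, and the call is too close in 12; that count includes this pair.

Looking ahead to the next pair of this class, take the difference in the conductor-like model of acetonitrile to be its value in the gas phase: within 0.6 kcal/mol of that value eight times out of ten; the ranking is kept in 52 of 64 ranked pairs; single reaction energies are shifted more, but less than twice as much: 0.4 kcal/mol against 0.3 kcal/mol in the median; what is measured is the change of medium, not the error of the continuum model.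

In this pair the difference changes by 0.2 kcal/mol, within the rule's 0.6 kcal/mol; the tert-butyl member stays the lower member, in the gas phase and in the conductor-like model of acetonitrile.

How often such an estimate holds was counted on some computed cases of the class; for further cases it may hold less often.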